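Start with what is drawn: `O=[C:8]1[CH:4]=[C:6](c2ccccc2)[C@H:3]1C(F)(F)F>>O=[C:8]=[CH:4]/[C:6](c1ccccc1)=[CH:3]/C(F)(F)F`. The left side is a ring of four carbon atoms. C8 bears the carbonyl oxygen. Next to it stands C4, which bears one hydrogen and is doubly bound to C6. C6 bears the phenyl group. C3 is bonded to C6 and to C8; it bears one hydrogen and the trifluoromethyl group, and it is the one saturated carbon of the ring.

What has to change to get from left to right? The right side has no ring. C8 stands in a chain with double bonds to its oxygen and to C4, and C3 is doubly bound to C6, with the phenyl group still on C6 and the trifluoromethyl group still on C3. Read as bonds, C8-C3 breaks, C8-C4 rises to a double bond, C6-C3 rises to a double bond, and C4-C6 drops to a single bond. The step drawn here, read from left to right, is an electrocyclic ring opening of a cyclobutenone to a vinylketene.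

How hard should this opening be, judged from the structures alone? The forecaster reasoned that the electrons leaving C8-C3 would feed into the forming cumulene. It thought the carbonyl group on C8 would make this ring open more readily than a plain cyclobutene. It expected the phenyl group on C6 to steady the developing diene at the transition state. It argued that the trifluoromethyl group would turn outward and add no penalty, and it reasoned that this group would help the bond breaking a little.

Where should the transition state lie, and what shape should the path have? The forecaster pictured a transition state with the breaking bond stretched partway and the ring partly twisted. It expected the new pi system to be only partly developed there, and it concluded that the transition state would be central. It reasoned that bond breaking and pi reorganization would run along one continuous descent, and it expected a single transition state on a path of one stage.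

Now the calculation. Energies are given in electronic energy at B3LYP-D3(BJ)/def2-SVP in the gas phase, unless something else is named, and a barrier is counted from the minimum at the reactant end of the path. The charges are IAO charges and the bond orders are of Wiberg's kind, in the IAO basis.

What does the molecule look like on the way up? The bond to look at is the one that breaks. At 24% of the stretch of the path in which the bonds change the electronic energy at B3LYP-D3(BJ)/def2-SVP in the gas phase is 14.0 kcal/mol above the minimum at the reactant end of the path, with C8-C3 at 1.76 Å (bond order 0.77).

How high is the top? The calculation finds a barrier in electronic energy above the minimum at the reactant end of the path at B3LYP-D3(BJ)/def2-SVP in the gas phase that comes to 23.8 kcal/mol. Beside it stands a barrier in electronic energy above the minimum at the reactant end of the path at ωB97M-V/def2-TZVP//B3LYP-D3(BJ)/def2-SVP in the gas phase that comes to 26.1 kcal/mol. The blind forecast of 27.0 kcal/mol for the barrier in electronic energy above the minimum at the reactant end of the path at B3LYP-D3(BJ)/def2-SVP in the gas phase lies 3.2 kcal/mol over the calculated value.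

Where in the stretch does that top lie? The transition state comes at 64% of the stretch of the path in which the bonds change. The breaking bond gives a second marker: C8-C3 reaches half of its change at 58% of that stretch. The blind forecast that the transition state would be central does not hold: judged by how far the bond changes have come, the transition state is late.

What of the shape of the path? The forecast that the path would run in one stage holds: the path has a single stage.

What is left of the breaking bond beyond the top? At 75% of the stretch of the path in which the bonds change the electronic energy at B3LYP-D3(BJ)/def2-SVP in the gas phase is 22.3 kcal/mol above the minimum at the reactant end of the path, with C8-C3 at 2.25 Å (bond order 0.25). At 75% of that stretch the path is not yet at its end: the energy there lies 18.2 kcal/mol above the minimum at the product end of the path. For the whole step the calculation reports a reaction energy in electronic energy between the minima at the two ends of the path at B3LYP-D3(BJ)/def2-SVP in the gas phase that comes to 4.1 kcal/mol.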